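How far along its path does the saddle point of this step lie, and where does that stand among steps of its kind?

Let us begin at the reactant end of the path, where nothing has started to change and the molecule is still whole. The reaction as drawn is `COC[C@@]1(C(=O)OC)C[C@@H:9]2[N:5]=[N:1][C@@:3]1(C)[N:2]=[N:8]2>>COC[C@@]1(C(=O)OC)C[CH:9]=[N:5][N:1]=[C:3]1C.[N:8]#[N:2]`. The step drawn here, read from left to right, is a retro-Diels-Alder loss of dinitrogen from the bicyclic adduct of an azine and an alkene.

Look closely at the reactant, `COC[C@@]1(C(=O)OC)C[C@H:9]2[N:8]=[N:2][C@:3]1(C)[N:1]=[N:5]2`. It is bicyclic, with two bridgehead carbons, C3 and C9. Three bridges of two atoms each join them. One bridge is N1 and N5, doubly bonded to each other. The second is N2 and N8, also doubly bonded to each other. The third is a carbon bridge made of a quaternary carbon and a methylene carbon. Any two of these bridges, with the bridgeheads, close a six-membered ring. All four nitrogens of the molecule stand in the two nitrogen bridges. C3 is bonded to N1, to N2 and to the quaternary carbon, and C9 is bonded to N5, to N8 and to the methylene carbon.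

Now the groups. C3 bears a methyl group, and C9 bears a single hydrogen. The quaternary carbon next to C3 bears two groups: a methoxymethyl group, joined through its methylene carbon, and a methyl ester group, joined through its carbonyl carbon. The methylene carbon next to C9 bears hydrogens alone.

Read across the arrow. Two bonds break: C3-N2 and N8-C9. These cuts free N2 and N8 as one molecule, dinitrogen, `[N:8]#[N:2]`, and N2-N8 ends as its triple bond. What remains is `COC[C@@]1(C(=O)OC)C[CH:9]=[N:5][N:1]=[C:3]1C`, with one six-membered ring made of C3, N1, N5, C9, the methylene carbon and the quaternary carbon. In this ring C3-N1 rises to a double bond, C9-N5 rises to a double bond, and N5-N1 drops to a single bond. C3 keeps its methyl group, C9 keeps its hydrogen, and the quaternary carbon keeps both of its groups.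

At B3LYP-D3(BJ)/def2-SVP in the gas phase: electronic energies, counted from the minimum at the reactant end of the path; a bond's progress is the share made of its change in Wiberg bond order between the path's two ends. The barrier comes to 9.8 kcal/mol, the reaction energy to -35.3 kcal/mol. The saddle point in numbers: C3-N2 1.84 Å (bond order 0.54) and N8-C9 1.79 Å (bond order 0.58). 42%: so far, on the mean, the two breaking bonds have come at the saddle point; over 376 steps of the class, computed alike, the median is 39%, and the middle eight tenths run from 36% to 42%: this step lies at the upper edge of that span, within a point of its end. These steps split at their median reaction energy, -35.3 kcal/mol: the more downhill half has its saddle points at a median of 38%, the other half at 39%: within a point of each other: in this class the two halves do not part; this step is of the more downhill half. Three classes computed alike, in the order of their median reaction energies, each with that median and with the median of how far the bonds have come at its saddle points: this step's class, 376 steps: -35.3 kcal/mol, 39%; a 1,3-dipolar cycloaddition of a nitrone to a nitrile, 68 steps: -16.6 kcal/mol, 40%; a loss of dinitrogen from a 2,5-disubstituted tetrazole to a nitrile imine, 328 steps: +20.2 kcal/mol, 68%. In this step's class the bonds have come within 3 points of the class's median in eight of ten or more of the steps: so much to allow for on a next step of the class.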